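Notes to self: one saddle point, several numbers for its barrier. The step as drawn: `Fc1cc(F)cc([N+:3](=[CH2:4])[CH-:5]/[CH:6]=[CH:1]\[CH3:8])c1>>Fc1cc(F)cc([N:3]([CH3:4])/[CH:5]=[CH:6]\[CH:1]=[CH2:8])c1`.

Start with what sits on and next to the reacting atoms. N3 carries the formal positive charge and a phenyl ring with a fluorine on each meta position. N3 is double-bonded to C4, a methylene carbon with two hydrogens. N3 is also single-bonded to C5, a carbon with one hydrogen and the formal negative charge. The chain runs from C5 through C6 to C1, with C1-C6 drawn double, and C1 carries the methyl carbon C8. H8 is one of the three hydrogens on C8.

On the product side the former H8 stands on C4, so C4 is a methyl group on N3, and both formal charges are gone. H8-C4 forms and H8-C8 breaks. In the drawing, C8-C1 rises to a double bond, C6-C5 rises to a double bond, C1-C6 drops to a single bond and N3-C4 drops to a single bond.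

As drawn, from left to right, this step is a [1,6] shift of hydrogen from a methyl group, cis to the dipole on the far carbon of the vinyl group, to the methylene end of a vinyl azomethine ylide, giving an N-methyl-1-aminodiene.

Questions to keep in view. How high is the barrier for this transfer? What happens to that number when the geometries stay and the level of theory changes? What does a continuum solvent do to it? And where does the step end?

The setting, unless another is named: electronic energy, ωB97M-V/def2-TZVP//B3LYP-D3(BJ)/def2-SVP, the gas phase, with a barrier measured from the reactant at its lowest located minimum. The transfer of H8 has a 7.0 kcal/mol barrier at ωB97M-V/def2-TZVP//B3LYP-D3(BJ)/def2-SVP in the gas phase, in electronic energy, above the reactant at its lowest located minimum.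

Now the geometries stay and the level changes. The barrier in electronic energy above the reactant at its lowest located minimum in the gas phase, always with the saddle point and the minima on both sides as optimised at B3LYP-D3(BJ)/def2-SVP, comes to 4.9 kcal/mol at B3LYP-D3(BJ)/def2-SVP, 5.1 kcal/mol at B3LYP-D3(BJ)/6-31G(d), 6.0 kcal/mol at ωB97X-D/6-311+G(d,p), 6.6 kcal/mol at ωB97X-D/def2-TZVP and 7.0 kcal/mol at ωB97M-V/def2-TZVP.

Next, each level against the level of the geometries themselves. Staying with the same functional, in electronic energy in the gas phase, the change from B3LYP-D3(BJ)/def2-SVP to B3LYP-D3(BJ)/6-31G(d)//B3LYP-D3(BJ)/def2-SVP moves the barrier, counted from the reactant at its lowest located minimum, by 0.2 kcal/mol: the two values count as about the same. Moving to another functional, in electronic energy in the gas phase, the change from B3LYP-D3(BJ)/def2-SVP to ωB97X-D/6-311+G(d,p)//B3LYP-D3(BJ)/def2-SVP raises the barrier, counted from the reactant at its lowest located minimum, by 1.1 kcal/mol. With that functional and another basis set, in electronic energy in the gas phase, the change from B3LYP-D3(BJ)/def2-SVP to ωB97X-D/def2-TZVP//B3LYP-D3(BJ)/def2-SVP raises the barrier, counted from the reactant at its lowest located minimum, by 1.7 kcal/mol.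

Last, the medium, in four continuum settings. In the polarizable conductor setting for the one solvent, the barrier, counted from the reactant at its lowest located minimum, moves by 0.2 kcal/mol on the way from the gas phase into a conductor-like polarizable continuum model of acetonitrile, at B3LYP-D3(BJ)/def2-SVP, in electronic energy: the two values count as about the same. Same solvent, other model: the barrier, counted from the reactant at its lowest located minimum, moves by 0.0 kcal/mol on the way from the gas phase into the SMD (solvation model based on density) continuum model of acetonitrile, at B3LYP-D3(BJ)/def2-SVP, in electronic energy: the two values count as about the same. Changing the solvent, the barrier, counted from the reactant at its lowest located minimum, moves by 0.1 kcal/mol on the way from the gas phase into a conductor-like polarizable continuum model of toluene, at B3LYP-D3(BJ)/def2-SVP, in electronic energy: the two values count as about the same. With the other model again, the barrier, counted from the reactant at its lowest located minimum, moves by 0.1 kcal/mol on the way from the gas phase into the SMD (solvation model based on density) continuum model of toluene, at B3LYP-D3(BJ)/def2-SVP, in electronic energy: the two values count as about the same.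

Where does the step lead? The step has a reaction energy of -32.2 kcal/mol at ωB97M-V/def2-TZVP//B3LYP-D3(BJ)/def2-SVP in the gas phase, in electronic energy, between the minima at the two ends of the path. It also has a reaction energy of -27.9 kcal/mol at B3LYP-D3(BJ)/def2-SVP in the gas phase, in electronic energy, between the minima at the two ends of the path.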